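At the reactant end of the path stands `C[CH:3](C(N)C[CH:7]=[CH2:1])[NH2:4]`, an open chain with every bond still as drawn. C3 carries a methyl group, the hydrogen H3 and the amino nitrogen N4, which in turn holds H4. Two carbons further along the chain comes the vinyl group, with C7 as its inner carbon and C1 as its terminal methylene end. The product is `[H]/[N:4]=[C:3](\C)C(N)C[CH2:7][CH3:1]`. Reading one structure against the other gives the list of changes. C3-H3 breaks and N4-H4 breaks. C7-H3 forms and C1-H4 forms. C3-N4 rises to a double bond, and C7-C1 drops to a single bond. Both hydrogens leave one end of the molecule and arrive at the other end, so the amine carbon becomes an imine carbon while the alkene becomes a propyl chain. At the transition state the reacting atoms C3, H3, C7, C1, H4 and N4 form a ring of six.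

Several things remain open in the drawn structures. Do the two hydrogens cross in a single event? Where on the path does the transition state lie, and how high is it? Which of the four bonds to hydrogen has come further at that point?

Two conventions are needed for what comes next: bond orders are Wiberg bond orders in the IAO basis and charges are IAO charges, and barriers are counted from the minimum at the reactant end of the path; unless something else is named they are given in electronic energy, in the gas phase, at B3LYP-D3(BJ)/def2-SVP. On the question of a single event, the path runs in one stage.

The place to look at now is the region of the summit, where each hydrogen sits between the atom it leaves and the carbon it approaches; the two distances on H3 and the two on H4 are to be read as pairs. In the calculation, 51% into the stretch of the path in which the bonds change, the electronic energy at B3LYP-D3(BJ)/def2-SVP in the gas phase stands at 50.7 kcal/mol above the minimum at the reactant end of the path; C7-H3 is 1.32 Å long (bond order 0.52), C1-H4 is 1.57 Å long (0.28), C3-H3 is 1.44 Å long (0.40), N4-H4 is 1.16 Å long (0.64). As for the summit itself, the transition state lies at 53% of the stretch of the path in which the bonds change, and judged by how far the bond changes have come, the transition state is central.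

The two transfers can then be set against each other at that geometry. For the new bonds, C7-H3 is further along than C1-H4 at the transition state. For the bonds being given up, at the transition state, C3-H3 is further along than N4-H4.

The height of the summit is the next quantity. The computed path has a 50.9 kcal/mol barrier in electronic energy above the minimum at the reactant end of the path at B3LYP-D3(BJ)/def2-SVP in the gas phase. A single-point energy on the same geometry yields a 58.5 kcal/mol barrier in electronic energy above the minimum at the reactant end of the path at ωB97M-V/def2-TZVP//B3LYP-D3(BJ)/def2-SVP in the gas phase.

What remains is the product side of the summit. There the matter of interest is where H3 and H4 stand relative to C7 and C1, and what is left of their contacts to C3 and N4: 74% into the stretch of the path in which the bonds change, the electronic energy at B3LYP-D3(BJ)/def2-SVP in the gas phase stands at 31.5 kcal/mol above the minimum at the reactant end of the path; C7-H3 is 1.14 Å long (bond order 0.83), C1-H4 is 1.16 Å long (0.77), C3-H3 is 1.70 Å long (0.11), N4-H4 is 1.56 Å long (0.17).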